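A: `C[CH:10]=[CH2:9].[N-:11]=[N+:7]=[O:12]>>C[CH:10]1[N:11]=[N:7][O:12][CH2:9]1` is the first reaction, `O=[C:3]=[NH:8].C=[C:13]=[N:5][NH2:14]>>[H]/[N:14]=[N:5]/[C:13](=C)[C:3](=O)[NH2:8]` the second reaction.
B: Start with the first reaction. What goes in?
A: Two small molecules. One is propene, `C[CH:10]=[CH2:9]`: a methyl group on C10, and C10 double-bonded to the methylene end C9. The other is nitrous oxide, `[N-:11]=[N+:7]=[O:12]`: three atoms in a row, with N11 at one end, N7 in the middle and O12 at the other end.
B: And the formal charges as drawn?
A: N11 carries the negative one, N7 the positive one, and O12 is neutral. Both bonds to N7 are drawn double.
B: Which ends meet which?
A: The substituted carbon takes the nitrogen end: C10-N11 forms. The methylene end takes the oxygen: C9-O12 forms. Those are the two new bonds, and nothing breaks.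
B: What happens to the double bonds?
A: C10-C9 drops to a single bond, and O12-N7 drops to a single bond too. The link between N7 and N11 is drawn double on both sides of the arrow.
B: So a ring closes.
A: Yes. The product `C[CH:10]1[N:11]=[N:7][O:12][CH2:9]1` is a ring of five atoms, C10, N11, N7, O12 and C9, with the methyl group still on C10. The formal charges are gone. At the saddle point the reacting atoms form a ring of five atoms.
B: How high is the barrier, and from where is it counted?
A: All barriers here stand at ωB97M-V/def2-TZVP on geometries from B3LYP-D3(BJ)/def2-SVP in the gas phase; each barrier is counted from the separated molecules.
B: And the terms beyond the electronic energy?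
A: The frequencies at B3LYP-D3(BJ)/def2-SVP give the zero-point and thermal terms; the temperature is 298.15 K. For the first reaction, in kcal/mol: 29.0 in electronic energy, 30.4 with zero-point energy, 29.4 as an enthalpy, 40.9 as a free energy (harmonic, 1 atm), 39.0 as a free energy (low modes after Grimme, 1 M).
B: Now the second reaction. What goes in there?
A: Again two molecules. Isocyanic acid, `O=[C:3]=[NH:8]`, has the carbon C3 double-bonded to an oxygen on one side and to N8 on the other, and N8 bears one hydrogen. Its partner, `C=[C:13]=[N:5][NH2:14]`, is a chain with cumulated double bonds: a terminal methylene carbon double-bonded to C13, C13 double-bonded to N5, and N5 single-bonded to the amino nitrogen N14. H14 is one of the two hydrogens on N14.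
B: Which bonds are new?
A: C3-C13 forms, and that joins the two carbon skeletons. N8-H14 forms and N14-H14 breaks: the hydrogen passes from the amino nitrogen of one molecule to the nitrogen of the other.
B: And the double bonds?
A: Three change as drawn. C3-N8 drops to a single bond, C13-N5 drops to a single bond, and N5-N14 rises to a double bond. The carbonyl double bond at C3 and the methylene double bond at C13 stay as drawn.
B: What is there at the end?
A: An open chain, `[H]/[N:14]=[N:5]/[C:13](=C)[C:3](=O)[NH2:8]`. C3 is now the carbon of a primary amide, with N8 bearing two hydrogens. C13 keeps its methylene group and carries both the amide carbon and N5. N5 and N14 make up a diazene unit, with one hydrogen remaining on N14.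
B: Which atoms close the ring at the saddle point?
A: C3, N8, H14, N14, N5 and C13: the reacting atoms form a ring of six atoms.
B: And its barrier, in the same five kinds of energy?
A: From electronic energy to free energy, the second reaction's barrier in kcal/mol reads 26.0, 27.9 (zero-point energy added), 26.6 (enthalpy), 39.5 (free energy, harmonic, 1 atm), 37.6 (free energy, low modes after Grimme, 1 M).
B: Read off the drawings, where are the two alike?
A: In each, a molecule whose central atom holds two double bonds meets an unsaturated partner, and two bonds form.
B: And where are they unlike?
A: The first reaction ends in a ring and breaks nothing; the second reaction ends in an open chain and hands a hydrogen over. Formal charges are drawn in the first reaction alone.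
B: Which of these points is the one to hold on to here?
A: Put in terms of the reacting atoms, in the second reaction a hydrogen is among the atoms whose bonds form or break, in the first reaction none is; both start from two molecules and end as one.
B: What does zero-point energy do to each barrier?
A: In the calculation, adding zero-point energy moves the first reaction's barrier by +1.4 kcal/mol and the second reaction's by +1.9 kcal/mol: the first reaction's step is the lower by 0.5 kcal/mol.
B: And the step from enthalpy to free energy?
A: Going from enthalpy to free energy (harmonic, 1 atm) moves the second reaction's barrier by +12.9 kcal/mol and the first reaction's by +11.5 kcal/mol: the second reaction's step is the higher by 1.4 kcal/mol.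
B: How do the two zero-point steps sit among other computed reactions of their kinds?
A: Set against its own kind, the first reaction's zero-point step, +1.4 kcal/mol, lies between the first and the last tenth of the 328 computed reactions from two molecules with no hydrogen among the atoms whose bonds form or break: median +1.4 kcal/mol, first and last tenth +0.2 kcal/mol and +2.2 kcal/mol. The second reaction's zero-point step, +1.9 kcal/mol, lies above the last tenth of the 983 computed reactions from two molecules with a hydrogen among the atoms whose bonds form or break: median -0.7 kcal/mol, first and last tenth -3.1 kcal/mol and +1.7 kcal/mol.
B: The last kind of free energy stands at another standard state. What does that change do?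
A: From 1 atm to 1 M both free-energy barriers fall by 1.9 kcal/mol at 298.15 K (RT ln 24.46): in each reaction two molecules become one saddle point.
B: Which barrier is the higher, at the start of the walk and at its end?
A: The first reaction's barrier is the higher in both: by 3.0 kcal/mol in electronic energy and by 1.4 kcal/mol in free energy (low modes after Grimme, 1 M), a gap narrower by 1.6 kcal/mol.
B: How does this pair stand to other pairs of its kind in the zero-point step?
A: Against the run of pairs of this kind, of which 74 in 100 show it, the reaction with a hydrogen among the atoms whose bonds form or break does not have the lower zero-point step.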